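`C[C@@H:6](c1cccc(Cl)c1)/[CH:2]=[CH:7]\[CH:4]=[CH2:5]`

I start at C6. It carries a methyl group, a chlorophenyl ring and H6, and it is joined to the chain at C2. C2 is double-bonded to C7. C7 is joined to C4, and C4 is double-bonded to the methylene end, C5. The double bond between C2 and C7 is drawn cis, with C6 and C4 on one side. There are two reactants, and they differ only in the configuration at C6. They are mirror images, and either enantiomer can take either of the two paths below.

What must happen? H6 has to leave C6 and reach C5. I write the bonds down. H6-C5 forms. H6-C6 breaks. C6-C2 rises to a double bond. C7-C4 rises to a double bond. C2-C7 drops to a single bond. C4-C5 drops to a single bond.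

Both paths change these very bonds. The difference lies in the alkene that comes out. The EZ-alkenes path is `C[C@@H:6](c1cccc(Cl)c1)/[CH:2]=[CH:7]\[CH:4]=[CH2:5]>>C/[C:6](c1cccc(Cl)c1)=[CH:2]\[CH:7]=[CH:4]/[CH3:5]`. The ZZ-alkenes path is `C[C@H:6](c1cccc(Cl)c1)/[CH:2]=[CH:7]\[CH:4]=[CH2:5]>>C/[C:6](c1cccc(Cl)c1)=[CH:2]/[CH:7]=[CH:4]\[CH3:5]`. I read the new double bond at C6. In the EZ-alkenes product the methyl group stands cis to C7. In the ZZ-alkenes product the ring stands cis to C7.

What should separate the two paths? The forecaster reasoned that their electronics would be identical. It argued that the difference would lie in which group of C6 would sit inside the cyclic transition state. The forecaster pictured the inside group as the one that ends up cis to C7. Along the EZ-alkenes path the methyl group would take that inside place and should tolerate it. Along the ZZ-alkenes path the ring would have to tuck inside and should run into the hydrogens at C5 and C7. It would also lose part of its conjugation. The forecaster expected that the EZ-alkenes path would have the lower barrier.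

One convention comes in here: energies are given in electronic energy at ωB97M-V/def2-TZVP//B3LYP-D3(BJ)/def2-SVP in the gas phase, unless something else is named, and a barrier is counted from the reactant at its lowest located minimum. The blind forecast that the EZ-alkenes path would have the lower barrier does not hold: the barrier in electronic energy above the reactant at its lowest located minimum at ωB97M-V/def2-TZVP//B3LYP-D3(BJ)/def2-SVP in the gas phase on the ZZ-alkenes path, 37.9 kcal/mol, and that on the EZ-alkenes path, 37.1 kcal/mol, are about the same.

Now I go inside the two transition states, one path at a time. Bond orders are Wiberg bond orders in the IAO basis and charges are IAO charges, at B3LYP-D3(BJ)/def2-SVP. The moving hydrogen is where I look. I begin with the EZ-alkenes path, where H6 stands between C6 and C5. H6-C5 at the EZ-alkenes transition state, 1.43 Å, and H6-C6, 1.42 Å, are about the same. As for progress, at the EZ-alkenes transition state, H6-C6 and H6-C5 are about equally far along.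

I repeat the look on the ZZ-alkenes path, with H6 again between C6 and C5. H6-C5 at the ZZ-alkenes transition state, 1.45 Å, and H6-C6, 1.45 Å, are about the same. H6-C6 and H6-C5 are about equally far along at the ZZ-alkenes transition state.

Where does each saddle point stand on its way from reactant to product? The transition state is central in both paths. Now I lay the two saddle points next to each other, atom by atom, and check the moving hydrogen and its two carbons. The two paths are about the same in the H6-C5 distance, the H6-C6 distance, the charge on H6, the charge on C6 and the charge on C5, all at the transition state.

What about the two ends of each path? I compare each product with its reactant. The reaction energy in electronic energy between the separate, relaxed molecules of the two sides at ωB97M-V/def2-TZVP//B3LYP-D3(BJ)/def2-SVP in the gas phase on the ZZ-alkenes path, -4.8 kcal/mol, and that on the EZ-alkenes path, -4.7 kcal/mol, are about the same.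

Back to the two barriers, this time as a gap. The barrier in electronic energy above the reactant at its lowest located minimum at ωB97M-V/def2-TZVP//B3LYP-D3(BJ)/def2-SVP in the gas phase of the EZ-alkenes path and that of the ZZ-alkenes path lie 0.8 kcal/mol apart, which counts as about the same. Can I name one path on these numbers? The EZ-alkenes path and the ZZ-alkenes path lie too close to name a winner.

One check remains: the comparison at the level of the geometries. The barrier in electronic energy above the reactant at its lowest located minimum at B3LYP-D3(BJ)/def2-SVP in the gas phase on the ZZ-alkenes path, 33.4 kcal/mol, and that on the EZ-alkenes path, 32.7 kcal/mol, are about the same.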